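What happens, bond by bond, when this alcohol meets this ketone, and how high is the barrier?

Let us take it slowly, and start with what is drawn: `[CH3:4][OH:7].CC(=O)OC[C:5](C(F)F)=[O:8]>>[CH2:4]=[O:7].CC(=O)OC[C@@H:5](C(F)F)[OH:8]`. On the left, C4 is the carbon of the alcohol. It carries three hydrogens, H4 among them, and it is joined to O7, which carries H7. In the other molecule, C5 is double-bonded to O8. Beside C5 sit a difluoromethyl group and a methylene group, and that methylene group links C5 to the oxygen of an ester group.

The step drawn here, read from left to right, is an uncatalysed transfer of two hydrogens from an alcohol to a carbonyl group.

As drawn, H4 moves from C4 to C5, and H7 moves from O7 to O8. So H4-C5 and H7-O8 form, while H4-C4 and O7-H7 break. C5-O8 drops to a single bond, and C4-O7 rises to a double bond.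

What should one make of that from the structures alone? The forecaster reasoned that the two groups beside C5 would make that carbon strongly electrophilic. It reasoned that the motion of H4 between two carbons would be the expensive part, and it guessed a figure for the barrier on that ground. The forecaster thought that stretching O7-H7 would be the cheap part, so O7-H7 should change before H7-O8. The forecaster concluded that this lead of H7 over H4 would divide the path into two stages. The forecaster judged the exchange to be roughly thermoneutral, and it expected the transition state near the middle of the path.

Now we can follow the path itself. The level is B3LYP-D3(BJ)/def2-SVP in the gas phase and the energies are given in electronic energy, unless something else is named; a barrier is counted from the complex of the two partners. The bond orders are of Wiberg's kind, in the IAO basis.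

Keep your eye on H4 and H7 here: 26% into the stretch of the path in which the bonds change, the electronic energy at B3LYP-D3(BJ)/def2-SVP in the gas phase stands at 18.2 kcal/mol above the complex of the two partners; H4-C5 is 1.70 Å long (bond order 0.12), H7-O8 is 1.52 Å long (0.14), H4-C4 is 1.13 Å long (0.82), O7-H7 is 0.98 Å long (0.73).

Where does the transition state lie? The transition state lies at 50% of the stretch of the path in which the bonds change. The blind forecast that the transition state would be central holds: judged by how far the bond changes have come at the transition state, 48% on average (under 40% early, over 60% late), the transition state is central; the per cent of the stretch says where it lies on the way, which is another measure.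

How high is the climb to it? A second level of theory gives a barrier in electronic energy above the complex of the two partners at ωB97M-V/def2-TZVP//B3LYP-D3(BJ)/def2-SVP in the gas phase that comes to 33.2 kcal/mol. The path itself carries a barrier in electronic energy above the complex of the two partners at B3LYP-D3(BJ)/def2-SVP in the gas phase that comes to 28.4 kcal/mol. The blind forecast of 33.0 kcal/mol for the barrier in electronic energy above the complex of the two partners at B3LYP-D3(BJ)/def2-SVP in the gas phase came out 4.6 kcal/mol too high.

Do the bonds change together or one after the other? Along the path H4-C4 and O7-H7 change together. As for the shape of the path, the blind forecast that the path would run in two stages does not hold: the path runs in one stage. The forecast that O7-H7 would change before H7-O8 along the path stays open: the calculation does not settle it.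

Now return to C5 and O8 and the two hydrogens beside them: 98% into the stretch of the path in which the bonds change, the electronic energy at B3LYP-D3(BJ)/def2-SVP in the gas phase stands at 10.6 kcal/mol above the complex of the two partners; H4-C5 is 1.10 Å long (bond order 0.85), H7-O8 is 0.98 Å long (0.76), H4-C4 is 1.79 Å long (0.07), O7-H7 is 1.67 Å long (0.10). The point at 98% of that stretch is not the path's end: its energy stands 11.7 kcal/mol above the minimum at the product end of the path. The step as a whole has a -1.1 kcal/mol reaction energy in electronic energy between the minima at the two ends of the path at B3LYP-D3(BJ)/def2-SVP in the gas phase.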